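The forecaster had the drawn structures, the list of bonds that change, the method and the medium. It had no energy, no distance and no bond order from the calculation. What it could see is this. The starting material is `C/[N:8]=[C:4](C)/[C:9](N)=[CH:6]/C`, an open chain in which N8 is doubly bonded to C4, C4 is singly bonded to C9, and C9 is doubly bonded to C6. N8, C4 and C6 each carry a methyl group, and C9 carries an amino group. The product is `C[N:8]1[CH:6](C)[C:9](N)=[C:4]1C`, a ring of four atoms. C6-N8 forms and closes that ring. C9-C6 drops to a single bond, C9-C4 rises to a double bond, and C4-N8 drops to a single bond. The reacting atoms are the four ring atoms themselves.

From these drawings the forecaster reasoned that the step would be a thermal four-electron ring closure of the conjugated chain. It expected the two chain ends to twist toward each other as the ring shuts. The forecaster argued that closing so small a ring should cost energy, and that the conjugation of the open chain would be given up as well. The product was therefore expected to lie above the starting material. The forecaster inferred that a costly closure should have a transition state looking like the product, and that the partial bond between the ends should already be rather short there. The methyl groups were expected to add a little to the cost. The forecaster thought the amino group would steady the new double bond of the product somewhat, but that it could do little for the barrier because it was mistakenly thought to be remote from the forming bond, when in fact it sits on C9, right next to C6. A nitrogen end might ease closure somewhat in the forecaster's view, yet the price of the small ring was expected to decide the matter. The barrier should then be high.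

Now to the calculation, starting with geometry. It finds that the path has a single stage, and the saddle point has a single imaginary frequency of 402i cm-1. The ring-closing contact is the thing to look at: the calculation gives C6-N8 at 2.04 Å at the transition state, against C6-N8 at 1.50 Å at the product end of the path. A word on terms is needed next: by bond order is meant the Wiberg bond order in the IAO basis, by charge the IAO charge, at B3LYP-D3(BJ)/def2-SVP. On that scale the calculation gives C6-N8 with a bond order of 0.56 at the transition state, and C6-N8 stands at 56% of its change in bond order. The three bonds of the old chain come out as C9-C6 with a bond order of 1.23, C9-C4 with a bond order of 1.44 and C4-N8 with a bond order of 1.35. The carbon end goes from a charge of -0.19 e on C6 at the reactant end of the path to a charge of -0.01 e on C6 at the transition state. For the nitrogen end the calculation gives a charge of -0.28 e on N8 at the reactant end of the path and a charge of -0.28 e on N8 at the transition state.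

For the energies a convention has to be fixed: unless something else is named, an energy here is an electronic energy at ωB97M-V/def2-TZVP on geometries from B3LYP-D3(BJ)/def2-SVP in the gas phase, and a barrier is counted from the minimum at the reactant end of the path. The calculation gives a barrier of 42.7 kcal/mol in electronic energy above the minimum at the reactant end of the path at ωB97M-V/def2-TZVP//B3LYP-D3(BJ)/def2-SVP in the gas phase. For the whole step it gives a reaction energy of 11.4 kcal/mol in electronic energy between the minima at the two ends of the path at ωB97M-V/def2-TZVP//B3LYP-D3(BJ)/def2-SVP in the gas phase.

That leaves the guesses, one at a time. On the height of the climb, the blind forecast of 41.0 kcal/mol for the barrier in electronic energy above the minimum at the reactant end of the path at ωB97M-V/def2-TZVP//B3LYP-D3(BJ)/def2-SVP in the gas phase came out 1.7 kcal/mol too low, which counts as a hit. On the ring-closing distance, the blind forecast of 1.95 Å for C6-N8 at the transition state came out 0.09 Å too short, which counts as a hit. On where the saddle point sits along the path, the blind forecast that the transition state would be late does not hold: the transition state is central.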